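What separates the methoxy member of this series from the bromo member, and which other quantity moves along with the barrier?

Let us draw those two before anything else: the methoxy member is `CO[c:4]1o[cH:8][cH:7][cH:1]1.Fc1cc(F)cc([CH:9]=[O:5])c1>>CO[C@@:4]12O[C@@H:8]([CH:7]=[CH:1]1)[C@H:9](c1cc(F)cc(F)c1)[O:5]2`, and the bromo member is `Br[c:4]1o[cH:8][cH:7][cH:1]1.Fc1cc(F)cc([CH:9]=[O:5])c1>>Fc1cc(F)cc([C@H:9]2[C@H:8]3O[C@:4](Br)([CH:1]=[CH:7]3)[O:5]2)c1`. The other two members carry a methylthio group, `CSc1ccco1`, and an ethyl group, `CCc1ccco1`, in the same place, and all four meet the same aldehyde, `O=Cc1cc(F)cc(F)c1`.

Now read across the arrow, atom by atom. Two bonds form: C8-C9 joins a ring carbon to the carbonyl carbon, and C4-O5 joins the ring carbon that bears the group to the carbonyl oxygen. Nothing is lost from either molecule. The ring oxygen stays bonded to both C4 and C8 and ends up as a bridge. Within the old ring, C7-C1 rises to a double bond, while C8-C7 drops to a single bond and C1-C4 drops to a single bond. On the aldehyde side, C9-O5 drops to a single bond. At the transition state the reacting atoms C4, C1, C7, C8, C9 and O5 form a ring of six atoms.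

What differs is one place only, the group on C4. That group stands directly on a reacting atom, the very carbon that takes up the new bond to O5, and it stays there in the product. C8, the other carbon that takes up a new bond, is joined to C4 through the ring oxygen. Sorted by the atom attached to C4, the members fall into three kinds. The methoxy and methylthio groups both attach through an atom that carries a methyl group on its other side, oxygen in one and sulfur in the other. The bromo group is a single atom. The ethyl group attaches through a carbon.

The open questions are these. How high is the barrier for each member? And which quantity changes from member to member along with it: the reaction energy, the progress of the new bonds, how evenly they form, or one of the two distances?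

Energies come in next, and one convention covers them: the level is ωB97M-V/def2-TZVP//B3LYP-D3(BJ)/def2-SVP in the gas phase, the energies are given in electronic energy and a barrier is counted from the separated molecules, unless something else is named. The members are compared by their exo transition states, and the endo ones are left out. Here is the climb for each member: in rising order of the barrier in electronic energy above the separated molecules at ωB97M-V/def2-TZVP//B3LYP-D3(BJ)/def2-SVP in the gas phase: the methoxy member, 14.8 kcal/mol; the ethyl member, 20.6 kcal/mol, and the methylthio member, 21.2 kcal/mol, about the same; the bromo member, 23.6 kcal/mol. The spread of the four comes out as a range of 8.8 kcal/mol between the lowest and the highest value of the barrier in electronic energy above the separated molecules at ωB97M-V/def2-TZVP//B3LYP-D3(BJ)/def2-SVP in the gas phase in the series.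

Take the reaction energy as the next quantity. The calculation gives a reaction energy for the methylthio member of 2.0 kcal/mol in electronic energy between the separate, relaxed molecules of the two sides at ωB97M-V/def2-TZVP//B3LYP-D3(BJ)/def2-SVP in the gas phase. Next comes a reaction energy for the bromo member of 1.1 kcal/mol in electronic energy between the separate, relaxed molecules of the two sides at ωB97M-V/def2-TZVP//B3LYP-D3(BJ)/def2-SVP in the gas phase. Beside these stands a reaction energy for the methoxy member of -4.7 kcal/mol in electronic energy between the separate, relaxed molecules of the two sides at ωB97M-V/def2-TZVP//B3LYP-D3(BJ)/def2-SVP in the gas phase. Finally we have a reaction energy for the ethyl member of 0.1 kcal/mol in electronic energy between the separate, relaxed molecules of the two sides at ωB97M-V/def2-TZVP//B3LYP-D3(BJ)/def2-SVP in the gas phase.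

How far have the two new bonds come at the saddle point? One convention is needed for that: the bond orders are of Wiberg's kind, in the IAO basis, at B3LYP-D3(BJ)/def2-SVP. Along the path, the transition state is central in all four members. In the optimised structures, the two forming bonds have made 55% of their change in bond order on average at the transition state of the methylthio member, and the two forming bonds have made 53% of their change in bond order on average at the transition state of the bromo member. For the remaining pair, the two forming bonds have made 50% of their change in bond order on average at the transition state of the methoxy member, and the two forming bonds have made 53% of their change in bond order on average at the transition state of the ethyl member.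

How evenly do the two new bonds change? In rising order of the synchronicity at the transition state: the methoxy member, 0.67, and the methylthio member, 0.72, about the same; the bromo member, 0.79, and the ethyl member, 0.81, about the same. Which of the two has come further? C8-C9 is further along than C4-O5 at the transition state of the methoxy member, and C8-C9 is further along than C4-O5 at the transition state of the ethyl member. In the calculation, at the transition state of the methylthio member, C4-O5 is less advanced than C8-C9.

Now the distances themselves, beginning with the contact between the ring and the carbonyl carbon: in rising order of the length of C8-C9 at the transition state: the methylthio member, 1.80 Å; the methoxy member, 1.84 Å; the bromo member, 1.88 Å, and the ethyl member, 1.89 Å, about the same.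

Does the barrier go along with the C8-C9 distance at the transition state?

Among the four members, in three of the four pairs that differ in both, the lower barrier in electronic energy above the separated molecules at ωB97M-V/def2-TZVP//B3LYP-D3(BJ)/def2-SVP in the gas phase goes with the shorter C8-C9 distance at the transition state, in the other one with the longer; in one further pair the barrier differs though that distance does not.

The other new bond, C4-O5, closes on the carbon that bears the group. For this contact, in rising order of the length of C4-O5 at the transition state: the bromo member, 1.96 Å, and the ethyl member, 1.97 Å, about the same; the methylthio member, 2.02 Å; the methoxy member, 2.07 Å.

And does the barrier go along with the C4-O5 distance at the transition state?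

Among the four members, in every pair that differs in both, the lower barrier in electronic energy above the separated molecules at ωB97M-V/def2-TZVP//B3LYP-D3(BJ)/def2-SVP in the gas phase goes with the longer C4-O5 distance at the transition state; in one further pair the barrier differs though that distance does not.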